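A: The drawing comes first: `C/[N:5]=[C:2](C)/[CH:8]=[C:6](/c1cccc(Cl)c1)[CH3:1]>>C[NH:5]/[C:2](C)=[CH:8]\[C:6](c1cccc(Cl)c1)=[CH2:1]`.

B: What did the forecaster make of it?

A: The forecaster thought of a thermal hydrogen transfer inside one molecule.

B: Read me the atoms before we go on.

A: C1 is a methyl carbon on C6, and C6 also bears the chlorophenyl ring. C6 is double-bonded to C8, C8 is joined to C2, and C2 is double-bonded to N5. Both C2 and N5 carry a methyl group. H1 is bonded to C1 on the left and to N5 on the right. So the H1-C1 bond breaks and the H1-N5 bond forms. In the drawing, C1-C6 and C8-C2 rise to double bonds, while C6-C8 and C2-N5 drop to single bonds.

B: And the class?

A: As drawn, from left to right, this step is a [1,5] sigmatropic shift of hydrogen from a methyl group, cis to the imine carbon and facing the lone pair of nitrogen, to the nitrogen of a 1-azadiene, giving a dienamine.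

B: How did the forecaster get from the drawing to a transition state?

A: The forecaster pictured a single cyclic transition state with the hydrogen roughly midway between C1 and N5. The forecaster expected the symmetric, cyclic nature of the shift to keep that transition state central.

B: Were the two bonds to hydrogen expected to look alike?

A: The forecaster reasoned that nitrogen would be the better acceptor of the hydrogen, given its lone pair and the strong bond it forms. The forming bond to N5 should therefore be a bit shorter than the breaking bond to C1.

B: And the height of the climb?

A: The forecaster expected the cost to lie in stretching the hydrogen away from both ends. The forecaster guessed a figure for the barrier and a distance for each of the two bonds.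

B: Then let us go to the calculation. On what footing?

A: Here the level is B3LYP-D3(BJ)/def2-TZVP//B3LYP-D3(BJ)/def2-SVP in the gas phase, energies are told in electronic energy and a barrier is measured from the minimum at the reactant end of the path, save where something else is named.

B: How high is the climb?

A: The calculation gives a 23.4 kcal/mol barrier above the minimum at the reactant end of the path, in electronic energy at B3LYP-D3(BJ)/def2-TZVP//B3LYP-D3(BJ)/def2-SVP in the gas phase. The blind forecast of 34.0 kcal/mol for the barrier in electronic energy above the minimum at the reactant end of the path at B3LYP-D3(BJ)/def2-TZVP//B3LYP-D3(BJ)/def2-SVP in the gas phase proved 10.6 kcal/mol too high.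

B: And the two ends of the path?

A: They are separated by a reaction energy that comes to 0.5 kcal/mol between the minima at the two ends of the path, in electronic energy at B3LYP-D3(BJ)/def2-TZVP//B3LYP-D3(BJ)/def2-SVP in the gas phase.

B: What does the saddle point look like?

A: It has a single imaginary frequency of 1774i cm-1. For the breaking bond, the optimised structures have H1-C1 at 1.10 Å at the reactant end of the path and H1-C1 at 1.38 Å at the transition state. The forecast of 1.42 Å for H1-C1 proved 0.04 Å too long, which counts as a hit.

B: The forming bond?

A: Its final value is H1-N5 at 1.02 Å at the product end of the path, and the saddle point has H1-N5 at 1.32 Å at the transition state. The forecast of 1.32 Å for H1-N5 proved exactly right, which counts as a hit.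

B: What about the electrons?

A: Charges are IAO charges and bond orders are Wiberg bond orders in the IAO basis, at B3LYP-D3(BJ)/def2-SVP. The moving atom has a charge of 0.17 e on H1 at the reactant end of the path and a charge of 0.21 e on H1 at the transition state. At the carbon end stand a charge of -0.40 e on C1 at the reactant end of the path and a charge of -0.47 e on C1 at the transition state. The nitrogen end has a charge of -0.29 e on N5 at the reactant end of the path and a charge of -0.27 e on N5 at the transition state.

B: And the heavy-atom chain at the saddle point?

A: It carries C1-C6 with a bond order of 1.29 and C8-C2 with a bond order of 1.30. Beside them stand C6-C8 with a bond order of 1.44 and C2-N5 with a bond order of 1.51.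

B: How far have the two bonds to hydrogen come?

A: The saddle point has H1-C1 with a bond order of 0.45 and H1-N5 with a bond order of 0.44. H1-C1 has covered 52% of the way to its product bond order, and H1-N5 has covered 49% of the way to its product bond order.

B: Does the imaginary mode share the motion out?

A: H1-N5 makes up 52% of the stretching of the two forming and breaking bonds in the imaginary mode, and H1-C1 makes up 48% of the stretching of the two forming and breaking bonds in the imaginary mode.

B: So where does the saddle point stand on the path?

A: The path runs in one stage. H1-C1 and H1-N5 are about equally far along at the transition state, and the two forming and breaking bonds have made 50% of their change in bond order on average at the transition state. The blind forecast that the transition state would be central holds: the saddle point is central.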